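`Cl/[CH:4]=[CH:3]\[CH:7]=[CH:6]/[CH:8]=[CH2:2]>>Cl[C@@H:4]1[CH2:2][CH:8]=[CH:6][CH:7]=[CH:3]1`

`CC(=O)/[CH:4]=[CH:3]\[CH:7]=[CH:6]/[CH:8]=[CH2:2]>>CC(=O)[C@H:4]1[CH2:2][CH:8]=[CH:6][CH:7]=[CH:3]1`

The two reactions drawn here belong to one class: read from left to right, each is a 6 pi electrocyclic ring closure.

The single change between the two structures is the group on C4: the chloro member carries a chlorine atom there, and the acetyl member carries an acetyl group, bonded to C4 through its carbonyl carbon. Each reactant is an open chain of six carbons, a hexatriene, with C2 as its terminal methylene and C4 at the opposite end. The double bonds C2-C8, C6-C7 and C3-C4 alternate with the single bonds C8-C6 and C7-C3. In both reactions the two chain ends join: C2-C4 forms and closes the ring, and no bond breaks as drawn. C2-C8, C6-C7 and C3-C4 each drop to a single bond, and C8-C6 and C7-C3 each rise to a double bond. The changed group therefore stands on an atom that gains a bond. Each product is a six-membered ring in which C4 bears that group and one hydrogen, beside the ring methylene C2.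

For either member a barrier is the height above the reactant at its lowest located minimum; all barriers here are electronic energies from one level, B3LYP-D3(BJ)/def2-SVP; the geometries come from the gas phase for both media; a gap is called only where it is larger than 1.0 kcal/mol.

For the chloro member the barrier in the gas phase is 34.8 kcal/mol, for the acetyl member it is 29.9 kcal/mol: the acetyl member has the lower one, by 4.9 kcal/mol.

In a conductor-like polarizable continuum model of acetonitrile the calculation gives 35.0 kcal/mol for the chloro member and 29.9 kcal/mol for the acetyl member; the gap is 5.1 kcal/mol, and the lower barrier is the acetyl member's.

Going from the gas phase to the conductor-like model of acetonitrile, the barrier of the chloro member moves by +0.2 kcal/mol, that of the acetyl member by 0.0 kcal/mol; the acetyl member's barrier less the chloro member's makes a gap of -4.9 kcal/mol before the change and of -5.1 kcal/mol after, a move of 0.2 kcal/mol.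

With 108 pairs of 88 reactions of this class counted, a single barrier moves by a median of 0.2 kcal/mol, the gap of a pair by a median of 0.2 kcal/mol, signs left aside; eight of ten gaps keep within 0.5 kcal/mol; the order that is called in the gas phase, in 74 pairs, stands in the conductor-like model of acetonitrile in 67, is turned round in none and is too close to call in 7; this pair is one of those counted.

With a further pair of the class in view, the gap in the conductor-like model of acetonitrile is estimated as the gap in the gas phase, plus or minus 0.5 kcal/mol in eight cases of ten; a single barrier moves no further here than a gap: 0.2 kcal/mol in the median against 0.2 kcal/mol; none of these numbers says how accurate the continuum model is.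

For this pair the gap's move is 0.2 kcal/mol: within the 0.5 kcal/mol of eight in ten; and the order stands: the lower barrier is the acetyl member's in the gas phase and in the conductor-like model of acetonitrile.

How often such an estimate holds was counted on some computed cases of the class; for further cases it may hold less often.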